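Notes to self on `F[C:1]([CH:2]=[CH2:3])=[CH2:5].CSC1=CC(=O)[CH:4]=[CH:8]C1=O>>CSC1=CC(=O)[C@H:4]2[CH2:3][CH:2]=[C:1](F)[CH2:5][C@H:8]2C1=O`: the bonds to make are C3-C4 and C5-C8. Nothing on this scheme breaks outright. C1-C5 drops to a single bond, C3-C2 drops to a single bond, C4-C8 drops to a single bond, and C2-C1 rises to a double bond. `[CH2:3]=[CH:2][C:1](=[CH2:5])F` brings the four carbons C5, C1, C2 and C3, with fluorine on C1. C4 and C8 belong to the six-membered ring of `CSC1=CC(=O)C=CC1=O`, which also carries two carbonyl groups and a methylthio group. The step drawn here, read from left to right, is a Diels-Alder reaction. The transition state is exo, and its reacting atoms form a ring of six atoms.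

Questions to keep apart: how high is this saddle point above the two separated molecules? How far does that answer move with the kind of energy quoted? And how far with the level of theory, on the same geometries?

The setting, unless another is named: electronic energy, ωB97M-V/def2-TZVP//B3LYP-D3(BJ)/def2-SVP, the gas phase, with a barrier measured from the separated molecules. The calculation gives the step a barrier that comes to 17.2 kcal/mol above the separated molecules, in electronic energy at ωB97M-V/def2-TZVP//B3LYP-D3(BJ)/def2-SVP in the gas phase.

Now walk through the kinds of energy, one at a time. Zero-point energy is the vibrational energy that a molecule keeps even in its lowest vibrational state. With that term included, the step shows a barrier that comes to 18.7 kcal/mol above the separated molecules, in electronic energy with zero-point energy at ωB97M-V/def2-TZVP//B3LYP-D3(BJ)/def2-SVP in the gas phase. Enthalpy is next, and there the step has a barrier that comes to 18.0 kcal/mol above the separated molecules, in enthalpy at ωB97M-V/def2-TZVP//B3LYP-D3(BJ)/def2-SVP in the gas phase. Free energy in its plain harmonic form carries a barrier that comes to 31.9 kcal/mol above the separated molecules, in free energy (harmonic, 1 atm) at ωB97M-V/def2-TZVP//B3LYP-D3(BJ)/def2-SVP in the gas phase. Swapping the treatment of the low modes gives a barrier that comes to 32.6 kcal/mol above the separated molecules, in free energy (low modes after Grimme, 1 atm) at ωB97M-V/def2-TZVP//B3LYP-D3(BJ)/def2-SVP in the gas phase. Back on the harmonic treatment, the other standard state shows a barrier that comes to 30.1 kcal/mol above the separated molecules, in free energy (harmonic, 1 M) at ωB97M-V/def2-TZVP//B3LYP-D3(BJ)/def2-SVP in the gas phase. With both choices changed, the step has a barrier that comes to 30.7 kcal/mol above the separated molecules, in free energy (low modes after Grimme, 1 M) at ωB97M-V/def2-TZVP//B3LYP-D3(BJ)/def2-SVP in the gas phase. Seen as shifts on the geometry's own level, going from electronic energy to enthalpy at B3LYP-D3(BJ)/def2-SVP in the gas phase moves the barrier, counted from the separated molecules, by 0.8 kcal/mol: the two values count as about the same, and going from electronic energy to free energy (low modes after Grimme, 1 M) at B3LYP-D3(BJ)/def2-SVP in the gas phase raises the barrier, counted from the separated molecules, by 13.5 kcal/mol.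

Now hold the geometries and change the level of theory. Side by side, the barrier in electronic energy above the separated molecules in the gas phase, always with the saddle point and the minima on both sides as optimised at B3LYP-D3(BJ)/def2-SVP, comes to 11.0 kcal/mol at B3LYP-D3(BJ)/def2-SVP, 14.5 kcal/mol at M06-2X/6-311+G(d,p), 8.9 kcal/mol at PBE0-D3(BJ)/def2-SVP, 17.9 kcal/mol at ωB97X-D/def2-TZVP and 17.2 kcal/mol at ωB97M-V/def2-TZVP. Each of the others can also be read against the geometry's own level. Taking them in turn, going from B3LYP-D3(BJ)/def2-SVP to M06-2X/6-311+G(d,p)//B3LYP-D3(BJ)/def2-SVP, in electronic energy in the gas phase, raises the barrier, counted from the separated molecules, by 3.5 kcal/mol. Next, going from B3LYP-D3(BJ)/def2-SVP to PBE0-D3(BJ)/def2-SVP//B3LYP-D3(BJ)/def2-SVP, in electronic energy in the gas phase, lowers the barrier, counted from the separated molecules, by 2.1 kcal/mol. Last, going from B3LYP-D3(BJ)/def2-SVP to ωB97X-D/def2-TZVP//B3LYP-D3(BJ)/def2-SVP, in electronic energy in the gas phase, raises the barrier, counted from the separated molecules, by 6.9 kcal/mol.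

One question is left: where does the step lead, once the new bonds stand? The step has a reaction energy of -38.1 kcal/mol between the minima at the two ends of the path, in electronic energy at B3LYP-D3(BJ)/def2-SVP in the gas phase. It also has a reaction energy of -41.5 kcal/mol between the minima at the two ends of the path, in electronic energy at ωB97M-V/def2-TZVP//B3LYP-D3(BJ)/def2-SVP in the gas phase.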